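`C[Si](C)(C)[C:8]1=[CH:2][C@H:7]2[C:9](=O)[O:1][C@@H:10]1[CH:3]=[CH:4]2`

A trimethylsilyl group sits on C8, which is double-bonded to C2 and single-bonded to C10. C10 bears the ring oxygen O1, and O1 is joined to the carbonyl carbon C9, which in turn is bonded to C7. C3 and C4 share the other double bond, with C3 on C10 and C4 on C7. A six-membered carbon ring thus carries a two-atom lactone bridge. As a reaction this is `C[Si](C)(C)[C:8]1=[CH:2][C@H:7]2[C:9](=O)[O:1][C@@H:10]1[CH:3]=[CH:4]2>>C[Si](C)(C)[c:8]1[cH:2][cH:7][cH:4][cH:3][cH:10]1.O=[C:9]=[O:1]`. The step drawn here, read from left to right, is a retro-Diels-Alder loss of carbon dioxide from the bicyclic adduct of a 2-pyrone and an alkyne. Two bonds break, C7-C9 and C10-O1, and C9 leaves with O1 as carbon dioxide while the carbon ring remains as a trimethylsilyl-substituted benzene.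

From these structures the forecaster reasoned that losing a very stable gas and forming a benzene ring would supply a strong driving force. An early transition state should follow, with both breaking bonds stretched only in part. The two bonds were expected to differ. The forecaster argued that breaking C7-C9 would leave an allylic-type stabilized fragment at C7 and, mistakenly, that it would leave carboxylate-like character on the departing unit, which would in fact be an alkoxycarbonyl group with O1 still bonded to C10. The forecaster also wrongly held that breaking C10-O1 first would instead put negative charge on an ether oxygen without help from the carbonyl; O1 is an ester oxygen, and this cleavage would give a resonance-stabilized carboxylate. On the forecaster's premises, C7-C9 should run ahead of C10-O1 at the transition state, and the carbon-oxygen bond should finish past the saddle. A single concerted stage with no intermediate was expected, even with the two cleavages staggered. The forecaster judged that moderate heating would be needed here, and it set its figure for the barrier from that.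

Unless something else is named, an energy here is an electronic energy at B3LYP-D3(BJ)/def2-SVP in the gas phase, and a barrier is counted from the minimum at the reactant end of the path. Bond orders are Wiberg bond orders in the IAO basis and charges are IAO charges. Where does the transition state lie? The transition state comes at 35% of the stretch of the path in which the bonds change. At this saddle point the bonds to watch are C7-C9 and C10-O1: 35% into the stretch of the path in which the bonds change, the electronic energy at B3LYP-D3(BJ)/def2-SVP in the gas phase stands at 14.6 kcal/mol above the minimum at the reactant end of the path; C7-C9 is 1.75 Å long (bond order 0.65), C10-O1 is 1.93 Å long (0.45). The blind forecast that the transition state would be early holds: the two breaking bonds have made 39% of their change in bond order at the transition state, on average: by that measure (under 40% early, over 60% late) it is early; where it lies on the way, in per cent of the stretch, is another measure. The climb is put at a barrier in electronic energy above the minimum at the reactant end of the path at ωB97M-V/def2-TZVP//B3LYP-D3(BJ)/def2-SVP in the gas phase that comes to 19.4 kcal/mol. Beside it stands a barrier in electronic energy above the minimum at the reactant end of the path at B3LYP-D3(BJ)/def2-SVP in the gas phase that comes to 14.6 kcal/mol. The blind forecast of 27.0 kcal/mol for the barrier in electronic energy above the minimum at the reactant end of the path at B3LYP-D3(BJ)/def2-SVP in the gas phase lies 12.4 kcal/mol over the calculated value.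

Do the two breaking bonds change together or one after the other? The blind forecast that C7-C9 would change before C10-O1 along the path does not hold: along the path C7-C9 lags behind C10-O1. C10-O1 is half changed at 35% of the stretch of the path in which the bonds change, and C7-C9 is half changed at 50% of that stretch. Regarding the shape of the profile, the blind forecast that the path would run in one stage holds: the path has a single stage.

Then the atoms to follow are again C7, C9, C10 and O1: 96% into the stretch of the path in which the bonds change, the electronic energy at B3LYP-D3(BJ)/def2-SVP in the gas phase stands at 23.7 kcal/mol below the minimum at the reactant end of the path; C7-C9 is 2.36 Å long (bond order 0.08), C10-O1 is 2.37 Å long (0.02). The point at 96% of that stretch is not the path's end: its energy stands 28.1 kcal/mol above the minimum at the product end of the path. The step has a reaction energy of -51.8 kcal/mol in electronic energy between the minima at the two ends of the path at B3LYP-D3(BJ)/def2-SVP in the gas phase.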